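Two groups stand right at the reacting atoms of `O=[C:9]=[CH2:6].C=[CH:7]N=C=N>>C=[C:7](N=C=N)[C:9](=O)[CH3:6]`: a doubly bonded oxygen on C9 and a chain of nitrogen, carbon and nitrogen on C7. This step is classed by the bonds that change in it: a carbon-carbon bond forms, a carbon-hydrogen bond forms, a carbon-hydrogen bond breaks and a carbon-carbon double bond becomes a single bond; the other members are steps that start from two molecules, taken from a public data set and computed anew, that share this pattern. In the steps of one class the same bonds change and the same ones share an atom; the members have at most 10 non-hydrogen atoms. One molecule, `[CH2:6]=[C:9]=O`, is ketene: C9 is its central carbon, double-bonded to the oxygen on one side and to the methylene end C6 on the other. Ketene carries no substituent on C6: the two hydrogens are all that this carbon bears beyond C9. The other molecule, `C=[CH:7]N=C=N`, is a vinyl group joined through nitrogen to a carbodiimide unit, which ends in a nitrogen-hydrogen bond. C7 is the inner vinyl carbon: it bears H7, the nitrogen of the chain and a doubly bonded methylene end. H7 passes from C7 to C6: C7-H7 breaks and C6-H7 forms. In the same step C9-C7 forms, joining the central carbon of ketene to the vinyl carbon, and C6-C9 drops to a single bond. At the saddle point the reacting atoms C6, C9, C7 and H7 form a ring of four atoms. In the product, `C=[C:7](N=C=N)[C:9]([CH3:6])=O`, C7 bears an acetyl group where H7 stood, C9 is a ketone carbon, and C6 is a methyl group. Both barriers are electronic energies in the gas phase, counted from the separated molecules, on geometries from B3LYP-D3(BJ)/def2-SVP. 50.8 kcal/mol at B3LYP-D3(BJ)/def2-SVP, 56.8 kcal/mol at ωB97M-V/def2-TZVP: this step's barrier moves by +6.0 kcal/mol between the two. Of its class 86 steps are computed alike: for them that move has a median of +3.6 kcal/mol, and eight of ten lie between +1.1 kcal/mol and +5.8 kcal/mol: this step lies over the upper end of that span. The barrier at B3LYP-D3(BJ)/def2-SVP with the class's median added came within 2.5 kcal/mol of the barrier at ωB97M-V/def2-TZVP in eight of ten or more of these steps: allow for as much on a next step of the class. Taken as it is, this step's barrier at B3LYP-D3(BJ)/def2-SVP misses the one at ωB97M-V/def2-TZVP by 6.0 kcal/mol; the sum with the median, 54.4 kcal/mol, is 2.4 kcal/mol off, within the allowance; that allowance is the span's longer side from the median: a step can lie beyond the end nearer the median and within the allowance. This step is itself among the 86 steps counted.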